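Trust the drawing first, and only the drawing. What sits on the atoms that react? In `COC(=O)[c:3]1[cH:8][cH:5][cH:6]oc1=O`, C3 carries the ester group and is bonded to the lactone carbonyl carbon, while C6 is bonded to the ring oxygen. In `[CH2:7]=[CH:2]C(=O)C(F)(F)F`, C2 carries the trifluoromethyl ketone group, and C7 is a methylene end. The step as drawn is `COC(=O)[c:3]1c(=O)o[cH:6][cH:5][cH:8]1.O=C(C(F)(F)F)[CH:2]=[CH2:7]>>COC(=O)[C@@:3]12C(=O)O[C@@H:6]([CH:5]=[CH:8]1)[CH2:7][C@H:2]2C(=O)C(F)(F)F`. The step drawn here, read from left to right, is a Diels-Alder reaction of a 2-pyrone with an alkene. Two bonds form, C3-C2 and C6-C7. C2-C7 drops to a single bond, and C8-C5 rises to a double bond.

What might be made of that? The forecaster reasoned, mistakenly, that the lone pair of the ring oxygen would feed C6 and make it the nucleophilic end of the diene, when C6 is in fact the electrophilic end. It reasoned that the strongly withdrawing ketone would make C7 the electrophilic site. C3 and C2 would then be two substituted carbons joining up. From that mistaken view of C6, the forecaster concluded that C6-C7 should run ahead of C3-C2, since C6 and C7 would then be the matched pair. The forecaster expected both bonds to develop in the same stage, since the charge separation should be too small to give an intermediate. The forecaster thought that the lost stabilization of the pyrone would raise the barrier, and that the supposed match between the oxygen-bearing end and the activated enone would lower it. The forecaster guessed a figure for the barrier from these two opposing effects. The forecaster pictured a central transition state with the forming bonds partly developed.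

Now to the calculation, where energies are given in electronic energy at B3LYP-D3(BJ)/def2-SVP in the gas phase, unless something else is named, and a barrier is counted from the complex of the two partners. Likewise, the charges are IAO charges and the bond orders are of Wiberg's kind, in the IAO basis.

Where do C3-C2 and C6-C7 stand near the start of the stretch? 2% into the stretch of the path in which the bonds change, the electronic energy at B3LYP-D3(BJ)/def2-SVP in the gas phase stands at 6.1 kcal/mol above the complex of the two partners; C3-C2 is 2.91 Å long (bond order 0.03), C6-C7 is 2.56 Å long (0.07).

Where does the transition state lie? The transition state lies at 37% of the stretch of the path in which the bonds change. The blind forecast that the transition state would be central does not hold: judged by how far the bond changes have come at the transition state, 37% on average (under 40% early, over 60% late), the transition state is early; the per cent of the stretch says where it lies on the way, which is another measure.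

And C3-C2 and C6-C7 at that point? 37% into the stretch of the path in which the bonds change, the electronic energy at B3LYP-D3(BJ)/def2-SVP in the gas phase stands at 17.5 kcal/mol above the complex of the two partners; C3-C2 is 2.64 Å long (bond order 0.19), C6-C7 is 1.94 Å long (0.51).

How high is that pass, really? The calculation gives a 21.4 kcal/mol barrier in electronic energy above the complex of the two partners at ωB97M-V/def2-TZVP//B3LYP-D3(BJ)/def2-SVP in the gas phase. The path itself has a 17.5 kcal/mol barrier in electronic energy above the complex of the two partners at B3LYP-D3(BJ)/def2-SVP in the gas phase. The blind forecast of 17.0 kcal/mol for the barrier in electronic energy above the complex of the two partners at B3LYP-D3(BJ)/def2-SVP in the gas phase lies 0.5 kcal/mol under the calculated value and counts as a hit.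

Do the two new bonds change together, or one after the other? The blind forecast that C6-C7 would change before C3-C2 along the path holds: along the path C3-C2 lags behind C6-C7. C6-C7 is half changed at 36% of the stretch of the path in which the bonds change, and C3-C2 is half changed at 64% of that stretch.

Does an intermediate interrupt the path anywhere? The blind forecast that the path would run in one stage holds: the path has a single stage.

How do C3-C2 and C6-C7 stand at the close of the stretch? 99% into the stretch of the path in which the bonds change, the electronic energy at B3LYP-D3(BJ)/def2-SVP in the gas phase stands at 6.3 kcal/mol below the complex of the two partners; C3-C2 is 1.75 Å long (bond order 0.82), C6-C7 is 1.54 Å long (0.97).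

The point at 99% of that stretch is not the path's end: its energy stands 7.9 kcal/mol above the minimum at the product end of the path. The step as a whole comes out at a -14.2 kcal/mol reaction energy in electronic energy between the minima at the two ends of the path at B3LYP-D3(BJ)/def2-SVP in the gas phase. B3LYP-D3(BJ)/def2-SVP puts this step's reaction energy too high: on the same geometries ωB97M-V/def2-TZVP gives -21.3 kcal/mol.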